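What sits on the atoms that react? In `[CH2:5]=[S+:9][O-:2].C/[CH:8]=[CH:4]\c1cccc(C#N)c1>>C[C@@H:8]1[O:2][S:9][CH2:5][C@@H:4]1c1cccc(C#N)c1`, C8 carries a methyl group, and C4 carries a phenyl ring with a cyano group in the meta position. On the other partner, C5 is a methylene end bonded to S9, and S9 carries O2, with a formal plus charge on S9 and a formal minus charge on O2.

The step drawn here, read from left to right, is a 1,3-dipolar cycloaddition of a sulfine (a thiocarbonyl oxide) to an alkene.

Which bonds change? Two bonds form: C5-C4 and O2-C8. C4-C8 drops to a single bond, and C5-S9 drops to a single bond. Read the product and you see a ring of five atoms, C8, O2, S9, C5 and C4, with the methyl group still on C8 and the cyano-bearing phenyl ring still on C4.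

The saddle point and the minima on both sides were optimised at B3LYP-D3(BJ)/def2-SVP, and every other level you meet here is a single point on those geometries. That leaves you with open questions. How high is the barrier at each level? How far does the number differ from one level to the next?

The level is B3LYP-D3(BJ)/def2-SVP in the gas phase and the energies are given in electronic energy, unless something else is named; a barrier is counted from the separated molecules.

Take the shifts before the barriers. With a change of basis set alone, in electronic energy in the gas phase, the change from B3LYP-D3(BJ)/def2-SVP to B3LYP-D3(BJ)/def2-TZVP//B3LYP-D3(BJ)/def2-SVP raises the barrier, counted from the separated molecules, by 8.2 kcal/mol. With a change of functional on the same basis set, in electronic energy in the gas phase, the change from B3LYP-D3(BJ)/def2-SVP to ωB97X-D/def2-SVP//B3LYP-D3(BJ)/def2-SVP raises the barrier, counted from the separated molecules, by 5.5 kcal/mol. Now pair that new functional with another basis set: in electronic energy in the gas phase, the change from B3LYP-D3(BJ)/def2-SVP to ωB97X-D/6-311+G(d,p)//B3LYP-D3(BJ)/def2-SVP raises the barrier, counted from the separated molecules, by 7.9 kcal/mol. Next, take another functional and another basis set at once: in electronic energy in the gas phase, the change from B3LYP-D3(BJ)/def2-SVP to ωB97M-V/def2-TZVP//B3LYP-D3(BJ)/def2-SVP raises the barrier, counted from the separated molecules, by 11.2 kcal/mol. The remaining level also changes both: in electronic energy in the gas phase, the change from B3LYP-D3(BJ)/def2-SVP to M06-2X/6-311+G(d,p)//B3LYP-D3(BJ)/def2-SVP raises the barrier, counted from the separated molecules, by 5.0 kcal/mol.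

What are the barriers themselves? Keep the same order of levels. The geometry's own level carries a barrier of 8.5 kcal/mol in electronic energy above the separated molecules at B3LYP-D3(BJ)/def2-SVP in the gas phase. Next comes a barrier of 16.7 kcal/mol in electronic energy above the separated molecules at B3LYP-D3(BJ)/def2-TZVP//B3LYP-D3(BJ)/def2-SVP in the gas phase. Then you have a barrier of 14.0 kcal/mol in electronic energy above the separated molecules at ωB97X-D/def2-SVP//B3LYP-D3(BJ)/def2-SVP in the gas phase. After it stands a barrier of 16.4 kcal/mol in electronic energy above the separated molecules at ωB97X-D/6-311+G(d,p)//B3LYP-D3(BJ)/def2-SVP in the gas phase. The calculation also has a barrier of 19.7 kcal/mol in electronic energy above the separated molecules at ωB97M-V/def2-TZVP//B3LYP-D3(BJ)/def2-SVP in the gas phase. The set closes with a barrier of 13.5 kcal/mol in electronic energy above the separated molecules at M06-2X/6-311+G(d,p)//B3LYP-D3(BJ)/def2-SVP in the gas phase.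

And the two ends of the step, product against reactants? Again the order stays. The geometry's own level carries a reaction energy in electronic energy between the separate, relaxed molecules of the two sides at B3LYP-D3(BJ)/def2-SVP in the gas phase that comes to -46.6 kcal/mol. Next comes a reaction energy in electronic energy between the separate, relaxed molecules of the two sides at B3LYP-D3(BJ)/def2-TZVP//B3LYP-D3(BJ)/def2-SVP in the gas phase that comes to -28.9 kcal/mol. Then you have a reaction energy in electronic energy between the separate, relaxed molecules of the two sides at ωB97X-D/def2-SVP//B3LYP-D3(BJ)/def2-SVP in the gas phase that comes to -52.0 kcal/mol. After it stands a reaction energy in electronic energy between the separate, relaxed molecules of the two sides at ωB97X-D/6-311+G(d,p)//B3LYP-D3(BJ)/def2-SVP in the gas phase that comes to -45.9 kcal/mol. You also find a reaction energy in electronic energy between the separate, relaxed molecules of the two sides at ωB97M-V/def2-TZVP//B3LYP-D3(BJ)/def2-SVP in the gas phase that comes to -38.2 kcal/mol. The set closes with a reaction energy in electronic energy between the separate, relaxed molecules of the two sides at M06-2X/6-311+G(d,p)//B3LYP-D3(BJ)/def2-SVP in the gas phase that comes to -50.7 kcal/mol.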